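`CC(=O)OCC[S:1]C.C1C[CH:4]([Cl:2])C1`

Notes to self on a sulfide and a ring chloride. S1 carries a methyl group and a two-carbon chain that ends at the oxygen of an ester group. The other partner is a four-membered carbon ring with one chlorine on it. C4 is the ring carbon that bears Cl2 and one hydrogen. The whole step as drawn: `CC(=O)OCC[S:1]C.C1C[CH:4]([Cl:2])C1>>CC(=O)OCC[S@@+:1](C)[CH:4]1CCC1.[Cl-:2]`.

As drawn, from left to right, this step is a bimolecular alkylation of a sulfide by an alkyl halide to a sulfonium salt.

So S1-C4 forms and C4-Cl2 breaks. On the right S1 bears a formal positive charge and Cl2 stands alone as chloride.

From the structures alone, the forecaster reasoned that two neutral molecules separating into charges would leave the step uphill in electronic energy, so the transition state should be late. It expected the small angle of the ring to fight the flattening at C4, and it expected that to push the barrier above that of an open-chain secondary chloride. Chloride should also be only a moderate leaving group. The forecaster argued that a poor nucleophile at such a carbon would need the new bond substantially formed before Cl2 departs, so S1-C4 should lead. It expected one concerted stage through a single transition state, with no intermediate.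

Convention for everything from here on: the level is B3LYP-D3(BJ)/ma-def2-SVP (with p functions on hydrogen) in a conductor-like polarizable continuum model of acetonitrile and the energies are given in electronic energy, unless something else is named; a barrier is counted from the complex of the two partners; the geometries were optimised in that medium too. Also, the bond orders are of Wiberg's kind, in the IAO basis.

The two distances to watch are S1-C4 and C4-Cl2: at 3% of the stretch of the path in which the bonds change the electronic energy at B3LYP-D3(BJ)/ma-def2-SVP (with p functions on hydrogen) in a conductor-like polarizable continuum model of acetonitrile is 7.1 kcal/mol above the complex of the two partners, with S1-C4 at 3.15 Å (bond order 0.02), C4-Cl2 at 2.02 Å (0.83).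

Where does the transition state lie? The transition state comes at 49% of the stretch of the path in which the bonds change.

At the saddle point, look again at S1-C4 and C4-Cl2: at 49% of the stretch of the path in which the bonds change the electronic energy at B3LYP-D3(BJ)/ma-def2-SVP (with p functions on hydrogen) in a conductor-like polarizable continuum model of acetonitrile is 20.8 kcal/mol above the complex of the two partners, with S1-C4 at 2.66 Å (bond order 0.30), C4-Cl2 at 2.57 Å (0.32).

For the climb to this point the calculation gives a barrier in electronic energy above the complex of the two partners at ωB97M-V/def2-TZVP//B3LYP-D3(BJ)/ma-def2-SVP (with p functions on hydrogen) in a conductor-like polarizable continuum model of acetonitrile that comes to 28.9 kcal/mol. Next to it stands a barrier in electronic energy above the complex of the two partners at B3LYP-D3(BJ)/ma-def2-SVP (with p functions on hydrogen) in a conductor-like polarizable continuum model of acetonitrile that comes to 20.8 kcal/mol. The blind forecast of 27.0 kcal/mol for the barrier in electronic energy above the complex of the two partners at B3LYP-D3(BJ)/ma-def2-SVP (with p functions on hydrogen) in a conductor-like polarizable continuum model of acetonitrile was 6.2 kcal/mol too high.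

How far have the bonds come at the saddle point? The blind forecast that the transition state would be late does not hold: judged by how far the bond changes have come at the transition state, 49% on average (under 40% early, over 60% late), the transition state is central; the per cent of the stretch says where it lies on the way, which is another measure.

Do the bonds change together or one after the other? The blind forecast that S1-C4 would change before C4-Cl2 along the path does not hold: along the path S1-C4 lags behind C4-Cl2. Concretely, C4-Cl2 is half changed at 37% of the stretch of the path in which the bonds change, and S1-C4 is half changed at 62% of that stretch.

And the shape of the path? The blind forecast that the path would run in one stage holds: along the path the bonds change in one stage.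

At 49% of the stretch of the path in which the bonds change the path is not yet at its end: the energy there lies 27.6 kcal/mol above the minimum at the product end of the path. The calculation puts the step at a -6.8 kcal/mol reaction energy in electronic energy between the minima at the two ends of the path at B3LYP-D3(BJ)/ma-def2-SVP (with p functions on hydrogen) in a conductor-like polarizable continuum model of acetonitrile.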